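Pencils ready: we start at the reactant end of the path, with the two molecules exactly as drawn, `C/[N+:8]([O-:1])=[CH:2]/c1ccccc1Cl.C/[CH:4]=[CH:5]\C=O>>C[N:8]1[O:1][C@H:5](C=O)[C@H:4](C)[C@H:2]1c1ccccc1Cl`.

The step drawn here, read from left to right, is a 1,3-dipolar cycloaddition of a nitrone to an alkene.

Read the left-hand side with me. In the nitrone, N8 carries a methyl group and a formal positive charge. It is joined to O1, which carries the formal negative charge, and by a double bond to C2. C2 bears a phenyl ring with a chlorine on the ring carbon next to the point of attachment. On the alkene, C4 and C5 share a double bond; C4 carries a methyl group and C5 carries the formyl group.

Now go to the right-hand side. You find a ring of five atoms, and going round it you meet N8, O1, C5, C4 and C2. The formal charges are gone. So what has to happen? Two bonds form, C2-C4 and O1-C5. C2-N8 drops to a single bond, and C4-C5 drops to a single bond. The transition state we follow is endo and s-cis, with the formyl group as the reference group on the alkene, pointing to the side of the dipole's middle atom.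

Two conventions before you walk the path. Here the level is B3LYP-D3(BJ)/def2-SVP in the gas phase, energies are told in electronic energy and a barrier is measured from the complex of the two partners, save where something else is named. Charges are IAO charges and bond orders are Wiberg bond orders in the IAO basis.

Keep your eye on the pairs that have to join, C2 with C4 and O1 with C5. 3% of the way along the stretch of the path in which the bonds change, the electronic energy at B3LYP-D3(BJ)/def2-SVP in the gas phase lies 6.8 kcal/mol above the complex of the two partners; C2-C4 measures 2.63 Å (bond order 0.06), O1-C5 measures 2.58 Å (0.04).

Where does the transition state lie? 49% of the stretch of the path in which the bonds change lies before the transition state.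

How high does it stand? The climb comes out as a 19.8 kcal/mol barrier above the complex of the two partners, in electronic energy at B3LYP-D3(BJ)/def2-SVP in the gas phase. Beside it stands a 21.4 kcal/mol barrier above the complex of the two partners, in electronic energy at ωB97M-V/def2-TZVP//B3LYP-D3(BJ)/def2-SVP in the gas phase.

Is this transition state early or late? Early or late is judged here by the bond orders: on average the two forming bonds have come 44% of their way at the transition state (early under 40%, late over 60%), which makes it central; the place on the way, in per cent of the stretch, is a second measure.

Now take the two new bonds, C2-C4 and O1-C5. Do they change together, or one after the other? Along the path C2-C4 changes before O1-C5.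

Which of the two has come further at the transition state? C2-C4 is further along than O1-C5 at the transition state.

And where along the stretch does each reach its midpoint? C2-C4 is half changed at 47% of the stretch of the path in which the bonds change, and O1-C5 is half changed at 65% of that stretch. The path has a single stage.

Look once more at C2-C4 and O1-C5. 97% of the way along the stretch of the path in which the bonds change, the electronic energy at B3LYP-D3(BJ)/def2-SVP in the gas phase lies 0.1 kcal/mol above the complex of the two partners; C2-C4 measures 1.59 Å (bond order 0.92), O1-C5 measures 1.56 Å (0.85). The path goes on beyond the point at 97% of that stretch: the energy there is still 6.4 kcal/mol above the minimum at the product end of the path. The step as a whole has a reaction energy that comes to -6.3 kcal/mol between the minima at the two ends of the path, in electronic energy at B3LYP-D3(BJ)/def2-SVP in the gas phase. B3LYP-D3(BJ)/def2-SVP puts this step's reaction energy too high: on the same geometries ωB97M-V/def2-TZVP gives -17.6 kcal/mol.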